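`O=[C:1]1[C@H:7]2[CH:11]=[CH:10][C@@:2](C(F)(F)F)([O:8]1)[C:9](C(F)(F)F)=[CH:6]2>>O=[C:1]=[O:8].FC(F)(F)[c:2]1[cH:10][cH:11][cH:7][cH:6][c:9]1C(F)(F)F`

`C[C@@:2]12[CH:10]=[CH:11][C@@H:7]([C:1](=O)[O:8]1)[CH:6]=[C:9]2C(F)(F)F>>C[c:2]1[cH:10][cH:11][cH:7][cH:6][c:9]1C(F)(F)F.O=[C:1]=[O:8]`

The two reactions shown share their class: either one, taken from left to right as drawn, is a retro-Diels-Alder loss of carbon dioxide from the bicyclic adduct of a 2-pyrone and an alkyne.

Same in both, the trifluoromethyl member and the methyl member: one bicyclic molecule on the left-hand side, two molecules on the right-hand side, carbon dioxide and a benzene ring with substituents on two neighbouring carbons, and a trifluoromethyl group on C9 throughout. Left-hand skeleton: bridgehead carbons C2 and C7, joined by three bridges. One bridge is C10 and C11 with a double bond between them, one is C9 and C6 with a double bond between them, and one is O8 and C1, with C1 carrying the carbonyl oxygen.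

Two bonds break in each member: C7-C1 and C2-O8. The right-hand side has no link between atoms that the left-hand side lacks; what is new is the bonding along existing links. O8-C1 rises to a double bond, and C1, O8 and the carbonyl oxygen make up carbon dioxide. C2, C10, C11, C7, C6 and C9 make up the benzene ring: C7-C11, C7-C6, C10-C2 and C2-C9 gain double-bond character, while C11-C10 and C6-C9, drawn double on the left-hand side, are now ring bonds.

One group is changed: the one on C2, trifluoromethyl in the trifluoromethyl member, methyl in the methyl member. On the left-hand side it sits on C2, an atom of the breaking C2-O8 bond, next to C9, with two atoms between C2 and C7 along each bridge. On the right-hand side it sits on the same carbon, now a ring atom beside C9 and opposite C7.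

Reactants and products keep the structures optimised at B3LYP-D3(BJ)/def2-SVP, where their harmonic frequencies are computed as well; both reaction energies are defined alike: the difference between the separate, relaxed molecules of the two sides, with the left-hand side subtracted; what is compared throughout is the reaction energy at B3LYP-D3(BJ)/def2-SVP in the gas phase; a difference of 1.0 kcal/mol or less is too close to call; above that, the lower reaction energy is the more negative or less positive one; each free energy is that of ideal gases at 1 atm and 298.15 K; both reactions split one molecule into two; the entropy gained with the new free motion enters only the free energy, with a minus sign.

In electronic energy, -49.9 kcal/mol is computed as the reaction energy of the trifluoromethyl member, -46.7 kcal/mol as that of the methyl member: a difference of 3.2 kcal/mol, and the trifluoromethyl member lies lower.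

In free energy the reaction energy of the trifluoromethyl member is -62.3 kcal/mol and that of the methyl member -60.5 kcal/mol: a difference of 1.8 kcal/mol, and the trifluoromethyl member lies lower.

The methyl member's reaction energy less the trifluoromethyl member's equals the energy of an exchange on paper, in which the methyl member's reaction runs forwards and the trifluoromethyl member's backwards.

The trifluoromethyl member's reaction energy shifts by -12.4 kcal/mol between electronic energy and free energy; the methyl member's shifts by -13.8 kcal/mol: the difference goes from +3.2 kcal/mol to +1.8 kcal/mol, a change of 1.4 kcal/mol.

From 245 reactions of this class 326 pairs were formed and counted: by size, reaction energies shift by 13.4 kcal/mol in the median and differences change by 0.4 kcal/mol; eight in ten differences change by no more than 0.8 kcal/mol; a lower member can be named in electronic energy in 247 pairs: in free energy the same member is lower in 213, the other in none, and the call is too close in 34; that count includes this pair.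

Given a further pair from this class, the difference in electronic energy serves as the estimate in free energy, to within 0.8 kcal/mol eight times out of ten; in 213 of the 247 ranked pairs the lower member stays the same; single reaction energies are shifted at least twice as much, 13.4 kcal/mol against 0.4 kcal/mol in the median; what is measured is the change of the kind of energy, not the error of the harmonic treatment.

Carried over unchanged, this pair's difference would be off by 1.4 kcal/mol, outside the 0.8 kcal/mol allowed; in electronic energy as in free energy, the lower reaction energy belongs to the trifluoromethyl member.

How often such an estimate holds was counted on some computed cases of the class; for further cases it may hold less often.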